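What can be read off the drawing before any number is asked for? The reactant `O[C@@]12C[C@H:2]([CH3:4])[C@@H:3]1[CH2:6]2` is a cyclobutane fused to a cyclopropane. C2 is a ring carbon that bears the methyl group, whose carbon is C4. C3 is the ring-fusion carbon next to C2, and it carries one hydrogen. C6 is the methylene carbon of the three-membered ring, bonded to C3 and to the other fusion carbon, which holds the hydroxyl group. The products are `C=CCC1(O)C=C1` and `[H][H]`.

Which bonds have to change? C2-C3 breaks, and the four-membered ring is opened. C4-H4 breaks at the methyl group, C6-H6 breaks at the ring methylene, and H4-H6 forms. C4-C2 rises to a double bond, and C6-C3 rises to a double bond inside the three-membered ring that remains. The six reacting atoms form a ring at the transition state. The hydroxyl group is on none of them.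

What would one expect from the structures alone? The forecaster reasoned that two strong bonds from carbon to hydrogen must be given up and that the two hydrogens must be brought close from opposite ends of a chain of four carbons. It expected the release gained on opening the four-membered ring to be offset by the cost of the cyclopropene, so the barrier should be high and the transition state should be late and product-like. The forecaster judged C2-C3 the weakest bond and C6-H6 the stiffest. It expected ring opening and the loosening of C6-H6 to come before the making of H4-H6, so that the path would run in two stages through one transition state.

What has to be fixed before a number can be trusted? Two conventions. On the energies, what follows is electronic energy at B3LYP-D3(BJ)/def2-SVP in the gas phase wherever nothing else is named, with each barrier counted from the minimum at the reactant end of the path. On the bonds, by bond order is meant the Wiberg bond order in the IAO basis, by charge the IAO charge.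

Where is the top of the path, and how do the four bonds stand there? The calculation finds that at 58% of the stretch of the path in which the bonds change the electronic energy at B3LYP-D3(BJ)/def2-SVP in the gas phase is 92.6 kcal/mol above the minimum at the reactant end of the path, with H4-H6 at 0.93 Å (bond order 0.53), C4-H4 at 1.57 Å (0.32), C2-C3 at 2.37 Å (0.30), C6-H6 at 1.50 Å (0.36). On the position: the blind forecast that the transition state would be late holds: judged by how far the bond changes have come, the transition state is late.

How high is the climb, then? The calculation gives a 92.6 kcal/mol barrier in electronic energy above the minimum at the reactant end of the path at B3LYP-D3(BJ)/def2-SVP in the gas phase. A second functional on the same geometry gives a 100.9 kcal/mol barrier in electronic energy above the minimum at the reactant end of the path at ωB97M-V/def2-TZVP//B3LYP-D3(BJ)/def2-SVP in the gas phase. On the height: the blind forecast of 60.0 kcal/mol for the barrier in electronic energy above the minimum at the reactant end of the path at B3LYP-D3(BJ)/def2-SVP in the gas phase came out 32.6 kcal/mol too low.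

Do the bonds take turns? That calls for a look at each bond's midpoint. For the ring bond, C2-C3 reaches half of its change at 48% of the stretch of the path in which the bonds change. For the hydrogen pair, H4-H6 reaches half of its change at 57% of that stretch. On the sequence: the blind forecast that C6-H6 would change before H4-H6 along the path has the numbers leaning for it: the bond orders at the transition state put C6-H6 ahead, though it does not lead by enough on every measure for a firm call. On the shape of the path: the forecast that the path would run in two stages does not hold: the path has a single stage.

What remains to be looked at is the product end, where the dihydrogen and the two carbons it came from are the things to inspect: at 99% of the stretch of the path in which the bonds change the electronic energy at B3LYP-D3(BJ)/def2-SVP in the gas phase is 76.6 kcal/mol above the minimum at the reactant end of the path, with H4-H6 at 0.76 Å (bond order 0.92), C4-H4 at 2.01 Å (0.05), C2-C3 at 2.51 Å (0.04), C6-H6 at 2.00 Å (0.04).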